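Here is the reaction as drawn, and as you read it, look at which groups sit on or next to the reacting atoms: `C=C/[CH:5]=[CH:7]\[CH:4]=[C:3](\C(F)(F)F)[CH2:6]C(=O)OC>>C=C[CH2:5]/[CH:7]=[CH:4]\[C:3](C(F)(F)F)=[CH:6]\C(=O)OC`. As drawn, from left to right, this step is a [1,5]-sigmatropic hydrogen shift.

What does the reactant carry? C3 bears a trifluoromethyl group. C6, joined to C3, is a methylene carbon that bears the methyl ester group and two hydrogens, one of them H6. Go along the chain from C3 and you meet C4 and C7, each with one hydrogen, and then C5, also with one hydrogen, which carries the vinyl group. So the reactant has three carbon-carbon double bonds in a row: one between C3 and C4, one between C5 and C7, and the one in the vinyl group. How are they drawn? The double bond between C3 and C4 has C6 and C7 on the same side, and the double bond between C5 and C7 has C4 and the vinyl group on the same side.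

Which atom gives up the hydrogen, and which takes it? H6-C6 breaks and H6-C5 forms. Between those two atoms the chain answers with four changes: C6-C3 rises to a double bond, C3-C4 drops to a single bond, C4-C7 rises to a double bond, and C7-C5 drops to a single bond. And the three groups? The trifluoromethyl group, the ester group and the vinyl group have none of their own bonds among these six changes.

What is new in the product? C5 is a methylene carbon holding the former H6 beside the vinyl group. C6 has one hydrogen, and its double bond to C3 carries the ester group and the trifluoromethyl group, drawn on the same side. The new double bond between C4 and C7 has C3 and C5 on the same side.

In this class one molecule passes through the saddle point; level, geometries and harmonic frequencies: B3LYP-D3(BJ)/def2-SVP, gas phase; both barriers count from the reactant at its lowest located minimum. Added here is the change in zero-point energy, the energy that a molecule's vibrations keep even at absolute zero. In electronic energy 41.8 kcal/mol, with zero-point energy 38.2 kcal/mol: this reaction's correction comes to -3.6 kcal/mol. In the 610 reactions counted for this class the median correction is -3.0 kcal/mol, four in five from -3.5 kcal/mol to -2.4 kcal/mol. What to try on a further reaction of the class: take off 3.0 kcal/mol, allow a margin of 0.6 kcal/mol; at least four cases in five stayed inside that. Here: 41.8 kcal/mol less 3.0 kcal/mol leaves 38.8 kcal/mol, against 38.2 kcal/mol computed: 0.6 kcal/mol apart, inside the margin.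

How often such an estimate holds was counted on some computed cases of the class; for further cases it may hold less often.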